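Let us look at what is on the board: `CC(=O)OC[C:9](=O)[C:6]1(C)[CH:3]=[CH:8][CH:5]=[CH:2]1>>CC(=O)OC[C:9](=O)[C@@H:3]1[C:6](C)=[CH:2][CH:5]=[CH:8]1`. On the left, C6 is a ring carbon with two substituents, a methyl group and an acyl group joined through its carbonyl carbon C9. Beyond C9 stands a methylene that carries an acetate ester. The two ring neighbours of C6 are C3 and C2, and each of them bears one hydrogen. On the right, C9 is bonded to C3, the methyl group stays on C6, and C3 keeps its hydrogen.

As drawn, from left to right, this step is a [1,5]-sigmatropic shift of an acyl group around a cyclopentadiene ring. C9-C3 forms and C9-C6 breaks in the same step. In the ring, C3-C8 drops to a single bond and C5-C2 drops to a single bond, while C6-C2 rises to a double bond and C8-C5 rises to a double bond.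

We have the saddle point and the minima on both sides as optimised at B3LYP-D3(BJ)/def2-SVP, and each further level is a single point on those geometries. That leaves us three questions. How high is the barrier at each level? What is the reaction energy at each? How far does each barrier stand from the one at the geometry's own level?

Unless something else is named, barriers are counted from the reactant at its lowest located minimum and given in electronic energy, in the gas phase, at B3LYP-D3(BJ)/def2-SVP. Our starting number is a barrier of 21.3 kcal/mol at B3LYP-D3(BJ)/def2-SVP in the gas phase, in electronic energy, above the reactant at its lowest located minimum. For the two ends of the step we note a reaction energy of -4.2 kcal/mol at B3LYP-D3(BJ)/def2-SVP in the gas phase, in electronic energy, between the reactant and the product, each at its lowest located minimum.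

Now we keep the functional and swap the basis set. On the board goes a barrier of 21.0 kcal/mol at B3LYP-D3(BJ)/6-31G(d)//B3LYP-D3(BJ)/def2-SVP in the gas phase, in electronic energy, above the reactant at its lowest located minimum. Beside it we write a reaction energy of -3.9 kcal/mol at B3LYP-D3(BJ)/6-31G(d)//B3LYP-D3(BJ)/def2-SVP in the gas phase, in electronic energy, between the reactant and the product, each at its lowest located minimum. In electronic energy in the gas phase, the change from B3LYP-D3(BJ)/def2-SVP to B3LYP-D3(BJ)/6-31G(d)//B3LYP-D3(BJ)/def2-SVP moves the barrier, counted from the reactant at its lowest located minimum, by 0.3 kcal/mol: the two values count as about the same.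

We turn to the next functional, taking its two basis sets one after the other. The calculation has a barrier of 23.1 kcal/mol at ωB97X-D/6-311+G(d,p)//B3LYP-D3(BJ)/def2-SVP in the gas phase, in electronic energy, above the reactant at its lowest located minimum. Its partner for the two ends of the step is a reaction energy of -3.6 kcal/mol at ωB97X-D/6-311+G(d,p)//B3LYP-D3(BJ)/def2-SVP in the gas phase, in electronic energy, between the reactant and the product, each at its lowest located minimum. In electronic energy in the gas phase, the change from B3LYP-D3(BJ)/def2-SVP to ωB97X-D/6-311+G(d,p)//B3LYP-D3(BJ)/def2-SVP raises the barrier, counted from the reactant at its lowest located minimum, by 1.8 kcal/mol.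

The other basis set comes next. Here we note a barrier of 22.9 kcal/mol at ωB97X-D/def2-TZVP//B3LYP-D3(BJ)/def2-SVP in the gas phase, in electronic energy, above the reactant at its lowest located minimum. Next to that goes a reaction energy of -3.8 kcal/mol at ωB97X-D/def2-TZVP//B3LYP-D3(BJ)/def2-SVP in the gas phase, in electronic energy, between the reactant and the product, each at its lowest located minimum. In electronic energy in the gas phase, the change from B3LYP-D3(BJ)/def2-SVP to ωB97X-D/def2-TZVP//B3LYP-D3(BJ)/def2-SVP raises the barrier, counted from the reactant at its lowest located minimum, by 1.6 kcal/mol.

Last comes a third functional. The saddle point now carries a barrier of 23.6 kcal/mol at ωB97M-V/def2-TZVP//B3LYP-D3(BJ)/def2-SVP in the gas phase, in electronic energy, above the reactant at its lowest located minimum. The two ends of the step come with a reaction energy of -2.9 kcal/mol at ωB97M-V/def2-TZVP//B3LYP-D3(BJ)/def2-SVP in the gas phase, in electronic energy, between the reactant and the product, each at its lowest located minimum. In electronic energy in the gas phase, the change from B3LYP-D3(BJ)/def2-SVP to ωB97M-V/def2-TZVP//B3LYP-D3(BJ)/def2-SVP raises the barrier, counted from the reactant at its lowest located minimum, by 2.3 kcal/mol.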